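`C=[C:9]([O:1]C)[CH3:5].CC[C:2](O)=[O:7]`

Let me start with the bonds. C2-O1 forms and O7-H5 forms. C5-H5 breaks and C9-O1 breaks. C2-O7 drops to a single bond. C5-C9 rises to a double bond.

Now I read the partners. In `C=[C:9]([CH3:5])[O:1]C`, C9 carries the methoxy group through O1, and C5 is the methyl carbon on C9. In `CC[C:2](=[O:7])O`, C2 is the acid carbon and O7 its doubly bonded oxygen. So H5 passes from C5 to O7, and the methoxy group passes from C9 to C2. That leaves `C=[C:9]=[CH2:5]`, with C9 between two double bonds, and `CC[C:2](O)([OH:7])[O:1]C`, with C2 carrying the ethyl group and three oxygens.

At the saddle point the reacting atoms form a ring of six atoms: C5, H5, O7, C2, O1 and C9. The saddle point and the minima on both sides were optimised at B3LYP-D3(BJ)/def2-SVP in the gas phase. The other two levels are single points on those geometries.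

Two things are open. What does each further level do to the barrier? How high is the barrier at each level? I fix the convention now. The level is B3LYP-D3(BJ)/def2-SVP in the gas phase and the energies are given in electronic energy, unless something else is named; a barrier is counted from the separated molecules.

Shifts come next, one level at a time. In the calculation, in electronic energy in the gas phase, the change from B3LYP-D3(BJ)/def2-SVP to M06-2X/def2-TZVP//B3LYP-D3(BJ)/def2-SVP raises the barrier, counted from the separated molecules, by 3.5 kcal/mol. Computed on those same geometries, in electronic energy in the gas phase, the change from B3LYP-D3(BJ)/def2-SVP to ωB97M-V/def2-TZVP//B3LYP-D3(BJ)/def2-SVP raises the barrier, counted from the separated molecules, by 3.8 kcal/mol.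

I turn to the barriers themselves, in that order of levels. As computed, on the geometries optimised at B3LYP-D3(BJ)/def2-SVP, the saddle point's and those of the minima on both sides, the barrier in electronic energy above the separated molecules in the gas phase comes to 73.2 kcal/mol at B3LYP-D3(BJ)/def2-SVP, 76.7 kcal/mol at M06-2X/def2-TZVP and 77.0 kcal/mol at ωB97M-V/def2-TZVP.

One question remains: what separates the two sides of the step at each level? The calculation finds a reaction energy in electronic energy between the separate, relaxed molecules of the two sides at B3LYP-D3(BJ)/def2-SVP in the gas phase that comes to 39.2 kcal/mol. Next comes a reaction energy in electronic energy between the separate, relaxed molecules of the two sides at M06-2X/def2-TZVP//B3LYP-D3(BJ)/def2-SVP in the gas phase that comes to 34.9 kcal/mol. I end with a reaction energy in electronic energy between the separate, relaxed molecules of the two sides at ωB97M-V/def2-TZVP//B3LYP-D3(BJ)/def2-SVP in the gas phase that comes to 36.7 kcal/mol.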